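`C[C:9]#[N+:7][CH2-:3].C/[CH:4]=[CH:6]\CC#N>>C[C:9]1=[N:7][CH2:3][C@@H:4](C)[C@H:6]1CC#N`

`C[C:9]#[N+:7][CH2-:3].C/[CH:4]=[CH:6]\C(F)(F)F>>C[C:9]1=[N:7][CH2:3][C@H:4](C)[C@@H:6]1C(F)(F)F`

The pair shown is made of two reactions of a single class: each time, from left to right as drawn, a 1,3-dipolar cycloaddition of a nitrile ylide to an alkene.

One change separates the two drawings: C6 carries a cyanomethyl group in the cyanomethyl member and a trifluoromethyl group in the trifluoromethyl member. Left-hand side, in each member: two separate molecules. One is the nitrile ylide, a chain of C9, N7 and C3 with a positive formal charge on N7 and a negative one on the methylene end C3. The other is an open-chain alkene with its double bond between C4 and C6. Right-hand side, in each member: a single molecule, a five-membered ring of C9, N7, C3, C4 and C6. Two bonds are new on the right, the same two in both members: C9-C6 forms and C3-C4 forms. C6-C4 drops to a single bond. The carbon-nitrogen triple bond of the ylide is a double bond on the right, and the two formal charges are gone. Now the changed group. The cyanomethyl group is attached through its methylene carbon, the trifluoromethyl group through the carbon bearing the three fluorines. On the left, each stands directly on C6, an alkene carbon whose bonds change. On the right, each stands on that same atom, now a ring carbon.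

The same structures, those optimised at B3LYP-D3(BJ)/def2-SVP, are used at both levels; only the level changes; the reaction energies stay electronic and in the gas phase; lower means more negative or less positive, and a lower member is named only where the two differ by more than 1.0 kcal/mol; both reaction energies are defined alike: the difference between the separate, relaxed molecules of the two sides, with the left-hand side subtracted.

At M06-2X/def2-TZVP the reaction energy of the cyanomethyl member is -74.2 kcal/mol and that of the trifluoromethyl member -75.8 kcal/mol; the two differ by 1.6 kcal/mol, with the trifluoromethyl member the lower.

Taken at ωB97M-V/def2-TZVP, the reaction energy is -77.8 kcal/mol in the cyanomethyl member's case and -79.2 kcal/mol in the trifluoromethyl member's; the trifluoromethyl member's reaction energy is the lower of the two, by 1.4 kcal/mol.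

Run the trifluoromethyl member's reaction forwards and the cyanomethyl member's backwards, on paper: the energy of that exchange is the trifluoromethyl member's reaction energy less the cyanomethyl member's.

The shifts from M06-2X/def2-TZVP to ωB97M-V/def2-TZVP are -3.6 kcal/mol (the cyanomethyl member) and -3.4 kcal/mol (the trifluoromethyl member); the difference was -1.6 kcal/mol and becomes -1.4 kcal/mol: a change of 0.2 kcal/mol.

The count for this class covers 328 pairs built from 315 reactions: one reaction energy shifts by 3.7 kcal/mol and a pair's difference by 0.2 kcal/mol (median sizes); in eight pairs out of ten the difference changes by 0.4 kcal/mol at most; a lower member is named at M06-2X/def2-TZVP in 211 pairs; at ωB97M-V/def2-TZVP that member stays lower in 201, gives way in none, and the call is too close in 10; the pairs counted for the class include this pair.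

If a pair is a new one of this class, the difference at M06-2X/def2-TZVP serves as the estimate at ωB97M-V/def2-TZVP, to within 0.4 kcal/mol eight times out of ten; in 201 of the 211 ranked pairs the lower member stays the same; a difference changes by 0.2 kcal/mol in the median, a reaction energy on its own shifts by 3.7 kcal/mol: at least twice as much; whether either level is right in itself, these counts do not say.

In this pair the difference changes by 0.2 kcal/mol, within the rule's 0.4 kcal/mol; the trifluoromethyl member stays the lower member, at M06-2X/def2-TZVP and at ωB97M-V/def2-TZVP.

How often such an estimate holds was counted on some computed cases of the class; for further cases it may hold less often.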